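Start with what sits on the reacting carbons. The diene `CC[C:2]1=[CH:5][CH:7]=[CH:3]C1` is a five-membered ring with a methylene bridge between its two diene ends, C2 and C3. C2 carries an ethyl group, while C3 carries only hydrogen. The alkene partner `O=C/[CH:9]=[CH:8]/Cl` has the aldehyde group on C9 and the chlorine on C8. In the step C2-C8 forms and C3-C9 forms, which gives the bicyclic product `CC[C@:2]12[CH:5]=[CH:7][C@H:3](C1)[C@H:9](C=O)[C@H:8]2Cl`. C2 ends up with four carbon neighbours, next to the chlorine-bearing C8. Within the old diene, C2-C5 drops to a single bond, C7-C3 drops to a single bond, and C5-C7 rises to a double bond. On the alkene side, C8-C9 drops to a single bond. The reacting atoms form a ring of six at the transition state, in the exo arrangement.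

The forecaster reasoned that the aldehyde should make the alkene a good acceptor and that the ethyl group should push electron density into the diene. It reasoned that this pairing should keep the climb within easy reach. The forecaster thought that joining the chlorine-bearing carbon to the ethyl-bearing carbon would add something to the climb. For the overall energy, the forecaster argued that trading two pi bonds for two sigma bonds should release energy, and that the fully substituted carbon would take some of it back.

Before any number, the convention: energies are given in electronic energy at ωB97M-V/def2-TZVP//B3LYP-D3(BJ)/def2-SVP in the gas phase, unless something else is named, and a barrier is counted from the separated molecules. For this saddle point the calculation gives a barrier of 13.2 kcal/mol in electronic energy above the separated molecules at ωB97M-V/def2-TZVP//B3LYP-D3(BJ)/def2-SVP in the gas phase. On the height of the climb, the blind forecast of 18.0 kcal/mol for the barrier in electronic energy above the separated molecules at ωB97M-V/def2-TZVP//B3LYP-D3(BJ)/def2-SVP in the gas phase was 4.8 kcal/mol too high. Across the whole step the result is a reaction energy of -31.1 kcal/mol in electronic energy between the separate, relaxed molecules of the two sides at ωB97M-V/def2-TZVP//B3LYP-D3(BJ)/def2-SVP in the gas phase. The blind forecast of -26.0 kcal/mol for the reaction energy in electronic energy between the separate, relaxed molecules of the two sides at ωB97M-V/def2-TZVP//B3LYP-D3(BJ)/def2-SVP in the gas phase was 5.1 kcal/mol too high.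

The same saddle point can also be counted from another starting point. The two partners first settle into a complex, and from there the computed climb is a barrier of 17.7 kcal/mol in electronic energy above the complex of the two partners at ωB97M-V/def2-TZVP//B3LYP-D3(BJ)/def2-SVP in the gas phase.

Next comes the question of what other levels make of the same geometries. Side by side, on the geometries optimised at B3LYP-D3(BJ)/def2-SVP, the saddle point's and those of the minima on both sides, the barrier in electronic energy above the separated molecules in the gas phase comes to 6.5 kcal/mol at B3LYP-D3(BJ)/def2-SVP, 13.5 kcal/mol at M06-2X/def2-TZVP, 4.3 kcal/mol at PBE0-D3(BJ)/def2-SVP, 11.0 kcal/mol at ωB97X-D/def2-SVP and 13.2 kcal/mol at ωB97M-V/def2-TZVP. Each can then be held against the geometry's own level. For the first of them, set against B3LYP-D3(BJ)/def2-SVP, M06-2X/def2-TZVP//B3LYP-D3(BJ)/def2-SVP raises the barrier, counted from the separated molecules, by 7.0 kcal/mol, both in electronic energy in the gas phase. Set against B3LYP-D3(BJ)/def2-SVP, ωB97X-D/def2-SVP//B3LYP-D3(BJ)/def2-SVP raises the barrier, counted from the separated molecules, by 4.5 kcal/mol, both in electronic energy in the gas phase. Finally, set against B3LYP-D3(BJ)/def2-SVP, PBE0-D3(BJ)/def2-SVP//B3LYP-D3(BJ)/def2-SVP lowers the barrier, counted from the separated molecules, by 2.3 kcal/mol, both in electronic energy in the gas phase.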